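Student: How high is the barrier when the methoxy oxygen and the hydroxyl oxygen of `COC(O)CO` swap carbons in one step, and how near does a forecast from the structures alone come?

Let us begin with what the forecaster could see. It had the reactant `C[O:5][CH:1](O)[CH2:4][OH:7]` and the product `C[O:5][CH2:4][CH:1](O)[OH:7]`, the list of bonds that change, and the method that was to be applied. It had no geometry of the saddle point and no energy. What the drawings show is plain enough. In the reactant, C1 carries the methoxy oxygen O5 and a hydroxyl group, and the neighbouring carbon C4 carries the hydroxyl oxygen O7. In the product O5 is bonded to C4, and O7 is bonded to C1. Between the two pictures C1-O7 forms and C4-O5 forms, while C1-O5 breaks and C4-O7 breaks. No bond to hydrogen changes, and the four reacting atoms make up a ring of four at the saddle point.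

Now the reasoning. The forecaster pictured each oxygen bridging the two carbons at the saddle point. It reasoned that orbital overlap in such a four-membered arrangement would be poor. It argued that strong carbon-oxygen bonds would have to be given up with only partial repayment from the new ones. It thought that only the spare hydroxyl group on C1 could help to spread the partial charges. From these points the forecaster expected a costly step. The forecaster judged both sides to have two oxygens on one carbon, and it expected them to lie close in energy. From that balance it inferred that the transition state would be central. It expected the two partial bonds at C4 to be close to each other in length. It guessed the bond to O5 would be the marginally longer of the two, because it thought the methoxy oxygen the slightly poorer bridging partner.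

Next, the geometry. The saddle point of the calculation has lengths of 2.06 Å for C1-O7 and 1.92 Å for C4-O5 and 2.07 Å for C1-O5 and 1.89 Å for C4-O7 at the transition state. For how much bonding these distances carry we need a definition: by bond order is meant the Wiberg bond order in the IAO basis, by charge the IAO charge, at B3LYP-D3(BJ)/def2-SVP on the data set's geometries. At C4 the calculation gives a C4-O5 bond order of 0.40 at the transition state and a C4-O7 bond order of 0.44. At C1 it gives a C1-O7 bond order of 0.31 and a C1-O5 bond order of 0.26. On the ring as a whole: the four forming and breaking bonds have made 51% of their change in bond order on average.

Before any energy, a convention: unless something else is named, an energy here is an electronic energy at B3LYP-D3/TZVP in the gas phase, and a barrier is counted from the reactant as the data set optimised it on its own. The saddle point and the energies, at B3LYP-D3/TZVP, come from the RGD1 data set, which assigned the saddle point to this reaction with a trained classifier and reports no path followed from it at a DFT level; ours, on the data set's geometries, are the bond orders and charges, at B3LYP-D3(BJ)/def2-SVP. For the forward step the calculation gives a barrier in electronic energy at B3LYP-D3/TZVP in the gas phase (above the reactant as the data set optimised it on its own) that comes to 79.5 kcal/mol. For the balance between the two sides it gives a reaction energy in electronic energy at B3LYP-D3/TZVP in the gas phase (between the molecules of the two sides, each as the data set optimised it on its own) that comes to 0.0 kcal/mol. For the way back it gives a 79.5 kcal/mol reverse barrier in electronic energy at B3LYP-D3/TZVP in the gas phase (above the product as the data set optimised it on its own).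

Now the verdicts, item by item. On the height of the step: the blind forecast of 58.0 kcal/mol for the barrier in electronic energy at B3LYP-D3/TZVP in the gas phase (above the reactant as the data set optimised it on its own) lies 21.5 kcal/mol under the calculated value. On the position of the saddle point: the blind forecast that the transition state would be central holds: this is a central transition state. On the forming bond at C4: the blind forecast of 2.00 Å for C4-O5 at the transition state is 0.08 Å longer than the calculated value and counts as a hit. On the breaking bond at C4: the forecast of 1.96 Å for C4-O7 is 0.07 Å longer than the calculated value and counts as a hit.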